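`[O-:4][NH+:5]=[CH2:6].C=[CH:2]C`

Five atoms make up the ring in which the bonds change at the saddle point: C2, O4, N5, C6 and H2. The two partners are `[O-:4][NH+:5]=[CH2:6]`, with a formal negative charge on O4 and a formal positive charge on N5, and propene, `C=[CH:2]C`, whose inner alkene carbon C2 carries H2. The product is `C=[C:2](C)[O:4][NH:5][CH3:6]`. Reading the drawings, C2-O4 forms and C6-H2 forms, while C2-H2 breaks. The C6-N5 bond, drawn double in the starting material, drops to a single bond. The alkene of propene itself stays where it was, so what comes out is an enol ether of an N-methyl hydroxylamine, with both formal charges gone.

The geometries were optimised at B3LYP-D3(BJ)/def2-SVP, and each of the other levels is a single point on those structures. A barrier always belongs to some level. How high is this one, and what does a change of level do to it?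

Before any energy, the convention: what follows is electronic energy at B3LYP-D3(BJ)/def2-SVP in the gas phase wherever nothing else is named, with each barrier counted from the separated molecules.

The shifts come before the barriers. Within the geometry's own level there is the dispersion correction to look at: at B3LYP-D3(BJ)/def2-SVP, in electronic energy, the D3(BJ) dispersion term lowers the barrier, counted from the separated molecules, by 4.4 kcal/mol. Then comes the other level, with another basis set as well: in electronic energy in the gas phase, the change from B3LYP-D3(BJ)/def2-SVP to ωB97M-V/def2-TZVP//B3LYP-D3(BJ)/def2-SVP raises the barrier, counted from the separated molecules, by 6.2 kcal/mol.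

Now the barriers themselves: with the saddle point and the minima on both sides kept as optimised at B3LYP-D3(BJ)/def2-SVP, the barrier in electronic energy above the separated molecules in the gas phase comes to 40.6 kcal/mol at B3LYP-D3(BJ)/def2-SVP, 45.0 kcal/mol at B3LYP/def2-SVP and 46.8 kcal/mol at ωB97M-V/def2-TZVP.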